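How close did a forecast made from the structures alone come to the calculation for this amine oxide?

Let us take that slowly, and begin with what the forecaster had. It could see the structures, the bonds that change, the level and the medium. It could see no number of the calculation. The reaction it had in front of it is this one: `C[N+:7](C)([O-:2])[CH2:3]/[CH:6]=[CH:5]/C1CC1>>C[N:7](C)[O:2][C@@H:5](C1CC1)[CH:6]=[CH2:3]`

As drawn, from left to right, this step is a [2,3]-Meisenheimer rearrangement of an allylic amine oxide.

Take your time over the drawing, because everything later hangs on it. On the left, N7 carries two methyl groups, the oxygen O2 and the methylene carbon C3. The drawing gives N7 a formal positive charge and O2 a formal negative one. From C3 the chain runs to C6, and C6 is joined by a double bond to C5, which bears the cyclopropyl group. On the right, O2 is bonded to C5, while N7 keeps O2 and its two methyl groups. So C5-O2 forms and C3-N7 breaks. Along the chain, C5-C6 drops to a single bond and C6-C3 rises to a double bond. Keep those bonds in mind while we follow the forecaster.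

The forecaster reasoned that the carbon-nitrogen bond on the ammonium-like nitrogen would be weak and polarized. It thought that the anionic oxygen would be high in energy and would gain by ending up in a neutral carbon-oxygen bond. The forecaster concluded that the step would be exothermic. It concluded that the transition state would therefore be early. The forecaster assumed that the cyclopropyl group on C5 would stabilize positive character developing at that carbon. That help should lower the barrier a little. For the geometry, it reasoned that C3-N7 would be stretched noticeably past a normal length because that bond would already be weak and long. It expected C5-O2 to stay fairly long because the new bond would have to reach across the allyl unit.

With that in hand, we can open the calculation. One convention comes before any energy: energies are given in electronic energy at ωB97M-V/def2-TZVP//B3LYP-D3(BJ)/def2-SVP in the gas phase and a barrier is counted from the reactant at its lowest located minimum, unless something else is named.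

How high is the step? The calculation gives a barrier that comes to 20.1 kcal/mol in electronic energy above the reactant at its lowest located minimum at ωB97M-V/def2-TZVP//B3LYP-D3(BJ)/def2-SVP in the gas phase. The blind forecast of 22.0 kcal/mol for the barrier in electronic energy above the reactant at its lowest located minimum at ωB97M-V/def2-TZVP//B3LYP-D3(BJ)/def2-SVP in the gas phase came out 1.9 kcal/mol too high, which counts as a hit. For the step from end to end there is a -12.3 kcal/mol reaction energy in electronic energy between the reactant and the product, each at its lowest located minimum at ωB97M-V/def2-TZVP//B3LYP-D3(BJ)/def2-SVP in the gas phase.

Now the geometry, one bond at a time, and the bond that breaks is the place to begin. The path opens with C3-N7 at 1.55 Å at the reactant end of the path, and then comes C3-N7 at 2.18 Å at the transition state. The forecast of 2.05 Å for C3-N7 came out 0.13 Å too short, which counts as a hit.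

The new bond is next. The path closes with C5-O2 at 1.43 Å at the product end of the path, and the optimised structure at the barrier has C5-O2 at 2.17 Å at the transition state. For this distance, the forecast of 2.15 Å for C5-O2 came out 0.02 Å too short, which counts as a hit.

How far have the bonds come by then? For this question, by bond order is meant the Wiberg bond order in the IAO basis, by charge the IAO charge, at B3LYP-D3(BJ)/def2-SVP. For the bond that breaks and the bond that forms, the computed structure has a bond order of 0.33 for C3-N7 at the transition state and a bond order of 0.30 for C5-O2. Along the chain of carbons it has a bond order of 1.46 for C6-C3 and a bond order of 1.46 for C5-C6.

Next we can look at three atoms through their charges, each time starting from the reactant. Oxygen opens with a charge of -0.71 e on O2 at the reactant end of the path, and then comes a charge of -0.49 e on O2 at the transition state. Nitrogen carries a charge of 0.28 e on N7 at the reactant end of the path, and the next value is a charge of 0.15 e on N7 at the transition state. The methylene carbon has a charge of -0.16 e on C3 at the reactant end of the path, and then comes a charge of -0.25 e on C3 at the transition state.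

Now put the bond orders on a scale from one end of the path to the other. C3-N7 has covered 62% of the way to its product bond order, and C5-O2 has covered 30% of the way to its product bond order. At the transition state, C5-O2 is less advanced than C3-N7. The two forming and breaking bonds have made 46% of their change in bond order on average at the transition state, with a synchronicity of 0.65 at the transition state. The path runs in two stages through a single transition state, with no minimum between them.

That leaves the overall look of the structure at the barrier, and here the blind forecast that the transition state would be early does not hold: the transition state is central.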